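`O=[S@@:3]1[CH2:5][CH:2]=[CH:7][CH2:4][O:9]1>>O=[S:3]=[O:9].[CH2:5]=[CH:2][CH:7]=[CH2:4]`

`N#Cc1ccc([C:2]2=[CH:7][CH2:4][O:9][S@:3](=O)[CH2:5]2)cc1>>N#Cc1ccc([C:2]([CH:7]=[CH2:4])=[CH2:5])cc1.O=[S:3]=[O:9]`

The two reactions shown share their class: either one, taken from left to right as drawn, is a retro-hetero-Diels-Alder loss of sulfur dioxide from a sultine to a diene.

One substituent separates these two drawings: C2 carries a hydrogen in the hydrogen member and a 4-cyanophenyl group in the 4-cyanophenyl member. On the left-hand side of each reaction stands a single molecule, a six-membered ring built from S3, C5, C2, C7, C4 and O9, with S3 also carrying an oxygen outside the ring. On the right-hand side stand two separate molecules: sulfur dioxide, made up of S3, O9 and that outer oxygen, and an open diene whose four-carbon chain runs C5, C2, C7, C4. The ring is gone.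

The bond count reads the same for both members. Two bonds break: C5-S3 and C4-O9. C5-C2 rises to a double bond, and C7-C4 rises to a double bond. C2-C7 drops to a single bond. O9-S3 rises to a double bond.

The changed group sits on C2 on both sides, directly on an atom whose bonds change. On the left-hand side C2 is a ring carbon, double-bonded to C7 and single-bonded to C5. On the right-hand side C2 is an inner carbon of the diene. C5, one end of the broken C5-S3 bond, is its neighbour. In the 4-cyanophenyl member a phenyl ring is bonded directly to that carbon, and its cyano group stands at the para position, opposite that bond.

The same structures, optimised at B3LYP-D3(BJ)/def2-SVP, are used for both kinds of energy, and the harmonic frequencies come from that level; lower means more negative or less positive, and a lower member is named only where the two differ by more than 1.0 kcal/mol; either member's reaction energy is a difference between the separate, relaxed molecules of the two sides: right-hand side less left-hand side; only the kind of energy changes; level and medium stay B3LYP-D3(BJ)/def2-SVP and the gas phase; in the free energies the temperature is 298.15 K and each molecule is an ideal gas at 1 atm; two product molecules have more free motion than the one reactant had, and only the free energy counts that gain of entropy.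

In electronic energy the hydrogen member shows a reaction energy of 14.4 kcal/mol, the 4-cyanophenyl member one of 16.1 kcal/mol; the two differ by 1.7 kcal/mol, with the hydrogen member the lower.

The hydrogen member has a reaction energy of -1.6 kcal/mol in free energy, the 4-cyanophenyl member one of 0.1 kcal/mol; the difference comes to 1.7 kcal/mol, and the lower value belongs to the hydrogen member.

Run the 4-cyanophenyl member's reaction forwards and the hydrogen member's backwards, on paper: the energy of that exchange is the 4-cyanophenyl member's reaction energy less the hydrogen member's.

From electronic energy to free energy, -16.0 kcal/mol is the shift of the hydrogen member's reaction energy and -16.0 kcal/mol that of the 4-cyanophenyl member's; the difference is +1.7 kcal/mol both times: unchanged to the tenth.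

For this class the count runs over 240 pairs, which draw on 221 reactions: the median sizes are 16.3 kcal/mol for the shift of a reaction energy and 0.4 kcal/mol for the change of a difference; in eight pairs out of ten the change stays at 0.7 kcal/mol or less; 132 pairs can be ranked in electronic energy, and in free energy the ranking is unchanged in 121, reversed in none and lost, as too close, in 11; that count includes this pair.

Given a further pair from this class, no correction is applied: the difference in electronic energy is taken over in free energy, and eight times out of ten that misses by 0.7 kcal/mol or less; the ranking is kept in 121 of 132 ranked pairs; the 0.4 kcal/mol of a difference compares with 16.3 kcal/mol for a reaction energy on its own: at least double; agreement between the two settings is counted; the accuracy of the harmonic treatment is a separate matter.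

The rule holds exactly here: the difference is the same to the tenth at both settings; the hydrogen member stays the lower member, in electronic energy and in free energy.

How often such an estimate holds was counted on some computed cases of the class; for further cases it may hold less often.

Oxidised sulfur needs a larger basis than def2-SVP. With the geometries unchanged, a better level, ωB97M-V/def2-TZVP, gives electronic reaction energies of +8.8 kcal/mol for the hydrogen member and +9.6 kcal/mol for the 4-cyanophenyl member. In free energy that makes -6.4 kcal/mol for the 4-cyanophenyl member, which is downhill, not uphill.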